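`C[C:10](=[O:2])[CH:4]=[C:1]=[O:5].FC(F)(F)[C:3]#[CH:9]>>C[c:10]1[o:2][c:3](C(F)(F)F)[cH:9][c:1](=[O:5])[cH:4]1`

`C[C:10](=[O:2])[CH:4]=[C:1]=[O:5].C1CC1[C:3]#[CH:9]>>C[c:10]1[o:2][c:3](C2CC2)[cH:9][c:1](=[O:5])[cH:4]1`

The pair shown is made of two reactions of a single class: from left to right as drawn, a [4+2] cycloaddition of an alpha-oxoketene with an alkyne to a 4H-pyran-4-one each time.

Both members hold the same alpha-oxoketene, `C[C:10](=[O:2])[CH:4]=[C:1]=[O:5]`, on the left-hand side, and in both the alkyne carbons are C3 and C9. Beside this ketene, the left-hand side of the trifluoromethyl member has `FC(F)(F)[C:3]#[CH:9]`, and that of the cyclopropyl member has `C1CC1[C:3]#[CH:9]`. The right-hand side of each member is a single molecule with a six-membered ring: `C[c:10]1[o:2][c:3](C(F)(F)F)[cH:9][c:1](=[O:5])[cH:4]1` for the trifluoromethyl member and `C[c:10]1[o:2][c:3](C2CC2)[cH:9][c:1](=[O:5])[cH:4]1` for the cyclopropyl member. Two new bonds stand on the right-hand side of both, O2-C3 and C1-C9, and they join the two molecules of the left-hand side. The ring runs through O2, C3, C9, C1, C4 and C10. No link between two atoms is gone. O2-C10 drops to a single bond, C4-C1 drops to a single bond, and C10-C4 rises to a double bond. C3-C9 is a triple bond on the left-hand side and a double bond on the right-hand side. The one group changed stands on C3: the trifluoromethyl group in the trifluoromethyl member, the cyclopropyl group in the cyclopropyl member. On each side it sits directly on C3, an atom whose bonds change: on the left-hand side an alkyne carbon, on the right-hand side the ring carbon between O2 and C9.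

The four numbers rest on the structures optimised at B3LYP-D3(BJ)/def2-SVP, on which the harmonic frequencies are computed at the same level; the level B3LYP-D3(BJ)/def2-SVP and the gas phase are common to the four reaction energies; lower means more negative or less positive, and a lower member is named only where the two differ by more than 1.0 kcal/mol; either member's reaction energy is a difference between the separate, relaxed molecules of the two sides: right-hand side less left-hand side; the conditions behind a free energy are an ideal gas at 1 atm for each molecule, and 298.15 K; where two molecules become one, the free motion of two is traded for vibration in one, and the entropy so lost puts the reaction energy in free energy above the electronic one. Taken in electronic energy, the reaction energy is -66.6 kcal/mol in the trifluoromethyl member's case and -64.0 kcal/mol in the cyclopropyl member's; the difference comes to 2.6 kcal/mol, and the lower value belongs to the trifluoromethyl member. The trifluoromethyl member's reaction energy in free energy amounts to -47.5 kcal/mol, the cyclopropyl member's to -44.9 kcal/mol; the trifluoromethyl member's reaction energy is the lower of the two, by 2.6 kcal/mol. Subtracting the trifluoromethyl member's reaction energy from the cyclopropyl member's gives the energy of a formal exchange: the cyclopropyl member's reaction forwards, the trifluoromethyl member's backwards. From electronic energy to free energy, +19.1 kcal/mol is the shift of the trifluoromethyl member's reaction energy and +19.1 kcal/mol that of the cyclopropyl member's: the difference stays at +2.6 kcal/mol, the same to the tenth. For this class the count runs over 333 pairs, which draw on 229 reactions: one reaction energy shifts by 18.8 kcal/mol and a pair's difference by 0.5 kcal/mol (median sizes); in eight pairs out of ten the difference changes by 1.1 kcal/mol at most; a lower member is named in electronic energy in 217 pairs; in free energy that member stays lower in 201, gives way in none, and the call is too close in 16; this pair was itself counted. If the pair is a new one of this class, estimate the difference in free energy by the one in electronic energy; eight times out of ten the two lie within 1.1 kcal/mol; of the 217 ranked pairs the ranking survives in 201; one reaction energy alone shifts by 18.8 kcal/mol in the median, at least double the 0.5 kcal/mol of a difference; the 1.1 kcal/mol reflects how the differences scatter, not how accurate the harmonic treatment is. The rule holds exactly here: the difference is the same to the tenth at both settings; and the trifluoromethyl member keeps the lower reaction energy from electronic energy to free energy.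

How often such an estimate holds was counted on some computed cases of the class; for further cases it may hold less often.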